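`C[Se:1]c1ncco1.FC(F)(F)[C:7](=[O:3])[O:4][OH:5]`

Look at the atoms that are going to react, and at what sits on them. Se1 carries a methyl group and a five-membered ring, attached at the ring carbon between the ring nitrogen and the ring oxygen. On the other partner, C7 carries a trifluoromethyl group and a doubly bound O3, and it is joined through O4 to O5, which bears H5.

Here is the whole step as drawn: `C[Se:1]c1ncco1.FC(F)(F)[C:7](=[O:3])[O:4][OH:5]>>C[Se@@:1](c1ncco1)=[O:5].FC(F)(F)[C:7]([OH:3])=[O:4]`

The step drawn here, read from left to right, is an oxidation of a selenide to the selenoxide by a peracid.

Which bonds must change? Read the two sides against each other. Se1-O5 forms and H5-O3 forms, while O5-H5 breaks and O5-O4 breaks. In the drawing, C7-O3 drops to a single bond and O4-C7 rises to a double bond. So O5 passes from the peracid to selenium, and H5 passes to O3.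

What is open? How high is the saddle point of this step, and how far does that number differ from one level to the next? And what of the reaction energy?

You need to know where the structures come from. The saddle point and the minima on both sides were optimised at B3LYP-D3(BJ)/def2-SVP, and every other level is a single point on those geometries. What is a single point? It is a fresh energy taken on a fixed geometry. For what comes now, unless the sentence names something else, read every energy as electronic energy at B3LYP-D3(BJ)/def2-SVP in the gas phase and every barrier as measured from the complex of the two partners.

Let us take the shifts in the barrier, one level at a time. Start with the level whose name differs from the geometry's own by the dispersion term: going from B3LYP-D3(BJ)/def2-SVP to B3LYP/def2-SVP//B3LYP-D3(BJ)/def2-SVP, in electronic energy in the gas phase, lowers the barrier, counted from the complex of the two partners, by 3.8 kcal/mol. Next comes a change of basis set alone: going from B3LYP-D3(BJ)/def2-SVP to B3LYP-D3(BJ)/6-31G(d)//B3LYP-D3(BJ)/def2-SVP, in electronic energy in the gas phase, lowers the barrier, counted from the complex of the two partners, by 1.3 kcal/mol.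

Now you meet three levels with other functionals and another basis set, taken in turn. Begin with this one: going from B3LYP-D3(BJ)/def2-SVP to M06-2X/def2-TZVP//B3LYP-D3(BJ)/def2-SVP, in electronic energy in the gas phase, raises the barrier, counted from the complex of the two partners, by 9.5 kcal/mol. Next in line, going from B3LYP-D3(BJ)/def2-SVP to PBE0-D3(BJ)/def2-TZVP//B3LYP-D3(BJ)/def2-SVP, in electronic energy in the gas phase, moves the barrier, counted from the complex of the two partners, by 0.9 kcal/mol: the two values count as about the same. And at the end of the row, going from B3LYP-D3(BJ)/def2-SVP to ωB97X-D/def2-TZVP//B3LYP-D3(BJ)/def2-SVP, in electronic energy in the gas phase, raises the barrier, counted from the complex of the two partners, by 4.9 kcal/mol.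

Those were the shifts; what are the barriers themselves? Keep the same order of levels in mind as you read them. The barrier in electronic energy above the complex of the two partners in the gas phase, always with the saddle point and the minima on both sides as optimised at B3LYP-D3(BJ)/def2-SVP, comes to 11.8 kcal/mol at B3LYP-D3(BJ)/def2-SVP, 8.0 kcal/mol at B3LYP/def2-SVP, 10.5 kcal/mol at B3LYP-D3(BJ)/6-31G(d), 21.3 kcal/mol at M06-2X/def2-TZVP, 10.9 kcal/mol at PBE0-D3(BJ)/def2-TZVP and 16.7 kcal/mol at ωB97X-D/def2-TZVP.

Now turn to the two ends of the path, where the products stand against the reactants. Start again from the geometry's own level, which has a reaction energy that comes to -36.6 kcal/mol in electronic energy between the minima at the two ends of the path at B3LYP-D3(BJ)/def2-SVP in the gas phase. The next two levels in the row give a reaction energy that comes to -36.5 kcal/mol in electronic energy between the minima at the two ends of the path at B3LYP/def2-SVP//B3LYP-D3(BJ)/def2-SVP in the gas phase and a reaction energy that comes to -33.9 kcal/mol in electronic energy between the minima at the two ends of the path at B3LYP-D3(BJ)/6-31G(d)//B3LYP-D3(BJ)/def2-SVP in the gas phase. Then come a reaction energy that comes to -40.0 kcal/mol in electronic energy between the minima at the two ends of the path at M06-2X/def2-TZVP//B3LYP-D3(BJ)/def2-SVP in the gas phase and a reaction energy that comes to -41.4 kcal/mol in electronic energy between the minima at the two ends of the path at PBE0-D3(BJ)/def2-TZVP//B3LYP-D3(BJ)/def2-SVP in the gas phase. The row closes with a reaction energy that comes to -41.3 kcal/mol in electronic energy between the minima at the two ends of the path at ωB97X-D/def2-TZVP//B3LYP-D3(BJ)/def2-SVP in the gas phase.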